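`C[C:8]1(C)[CH:6]=[CH:4][CH:2]=[CH:7][S:5]1>>C[C:8](C)=[CH:6]/[CH:4]=[CH:2]\[CH:7]=[S:5]`

`C[C:8]1(C)[S:5][CH:7]=[CH:2][CH:4]=[C:6]1c1ccccc1Cl>>C[C:8](C)=[C:6](c1ccccc1Cl)/[CH:4]=[CH:2]\[CH:7]=[S:5]`

The two reactions shown share their class: either one, taken from left to right as drawn, is a six-electron ring opening of a 2H-thiopyran, in which the bond from sulfur to the saturated ring carbon breaks, to an open-chain thiocarbonyl compound with a cis middle double bond.

Both members share one skeleton: a six-membered ring of one sulfur atom and five carbon atoms, with two methyl groups on its saturated carbon. On the left-hand side of each reaction, that ring is closed through S5, which is bonded to C7 and to the saturated carbon C8, and its double bonds are C6-C4 and C2-C7. The right-hand side of each reaction is an open chain that runs from S5 through C7, C2, C4 and C6 to C8, with S5 as a terminal thiocarbonyl sulfur. S5-C8 breaks. S5-C7 rises to a double bond, C8-C6 rises to a double bond and C4-C2 rises to a double bond. C6-C4 drops to a single bond, and C2-C7 drops to a single bond. The one group that is changed stands on C6: a hydrogen atom in the hydrogen member, a 2-chlorophenyl group in the 2-chlorophenyl member. On each side it sits directly on an atom whose bonds change: C6 has a double bond to C4 and a single bond to C8 on the left-hand side, and a double bond to C8 and a single bond to C4 on the right-hand side. C6 is bonded to C8, an end of the bond that breaks. In the 2-chlorophenyl member the chlorine atom stands further off, on the phenyl carbon next to the one bonded to C6.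

Right-hand side less left-hand side, taken between the reactant and the product, each at its lowest located minimum: that is either member's reaction energy; the structures of reactants and products were optimised once, at B3LYP-D3(BJ)/def2-SVP, and their harmonic frequencies come from that level too; two reaction energies within 1.0 kcal/mol of each other are too close to call; otherwise the more negative one is named as the lower; the reaction energies compared come from the single level B3LYP-D3(BJ)/def2-SVP, for the gas phase; free energy is meant at 298.15 K, with each molecule as an ideal gas at 1 atm. The hydrogen member's reaction energy in electronic energy amounts to 10.9 kcal/mol, the 2-chlorophenyl member's to 13.9 kcal/mol: a difference of 3.0 kcal/mol, and the hydrogen member lies lower. In free energy the hydrogen member shows a reaction energy of 7.8 kcal/mol, the 2-chlorophenyl member one of 10.6 kcal/mol; the hydrogen member's reaction energy is the lower of the two, by 2.8 kcal/mol. Subtracting the hydrogen member's reaction energy from the 2-chlorophenyl member's gives the energy of a formal exchange: the 2-chlorophenyl member's reaction forwards, the hydrogen member's backwards. Between electronic energy and free energy the shifts in reaction energy are -3.1 kcal/mol for the hydrogen member, -3.3 kcal/mol for the 2-chlorophenyl member; that takes the difference from +3.0 kcal/mol to +2.8 kcal/mol: a change of 0.2 kcal/mol. In this class, where 222 pairs of 205 reactions are counted, a reaction energy shifts by 2.8 kcal/mol in the median, a difference by 0.3 kcal/mol (sizes only); eight in ten differences change by 0.6 kcal/mol at most; for the 181 pairs that can be ranked in electronic energy, the ranking in free energy is the same in 171, reversed in none and too close to call in 10; that count includes this pair. If a further pair from the class is to be judged, estimate the difference in free energy by the one in electronic energy; eight times out of ten the two lie within 0.6 kcal/mol; of the 181 ranked pairs the ranking survives in 171; for a single reaction energy the median shift is 2.8 kcal/mol, two times the difference's 0.3 kcal/mol or more; what is measured is the change of the kind of energy, not the error of the harmonic treatment. This pair: a change of 0.2 kcal/mol in the difference, within the 0.6 kcal/mol that covers eight pairs in ten; the ranking is the same both times: the hydrogen member lies lower in electronic energy and in free energy.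

How often such an estimate holds was counted on some computed cases of the class; for further cases it may hold less often.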